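Let me look at what is drawn. `[N-:8]=[N+:1]=[CH:9][C:3](=O)[CH2:4]c1cccnc1`. The diazo group sits on C9, and C9 carries one hydrogen. C9 is bonded to the carbonyl carbon C3. C3 also holds the methylene carbon C4, and C4 carries the pyridine ring. N1 bears the plus charge, N8 the minus. Now the whole step: `O=[C:3]([CH:9]=[N+:1]=[N-:8])[CH2:4]c1cccnc1>>[N:8]#[N:1].O=[C:3]=[CH:9][CH2:4]c1cccnc1`. I read the bonds one by one. C9-N1 breaks, and N1 and N8 leave as `N#N`. C4-C3 breaks. C4-C9 is the new bond. C3-C9 rises to a double bond in the ketene `O=C=CCc1cccnc1`. That makes one bond formed and two broken.

The saddle point and the minima on both sides were optimised at B3LYP-D3(BJ)/def2-SVP. Every other level is a single point on those structures. I ask three things. How high is the barrier? How far does that number differ from level to level? What does the reaction energy come to at each level?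

I fix the convention now: the level is B3LYP-D3(BJ)/def2-SVP in the gas phase and the energies are given in electronic energy, unless something else is named; a barrier is counted from the reactant at its lowest located minimum.

I take the shifts before the barriers. The dispersion term is my starting point. At B3LYP-D3(BJ)/def2-SVP, in electronic energy, the D3(BJ) dispersion term moves the barrier, counted from the reactant at its lowest located minimum, by 0.2 kcal/mol, which counts as about the same. Now I go through the other methods, one name at a time, beginning with the name that comes with two basis sets. Set against B3LYP-D3(BJ)/def2-SVP, M06-2X/6-31G(d)//B3LYP-D3(BJ)/def2-SVP lowers the barrier, counted from the reactant at its lowest located minimum, by 3.1 kcal/mol, both in electronic energy in the gas phase. I keep that name and take its second basis set. Set against B3LYP-D3(BJ)/def2-SVP, M06-2X/6-311+G(d,p)//B3LYP-D3(BJ)/def2-SVP lowers the barrier, counted from the reactant at its lowest located minimum, by 6.6 kcal/mol, both in electronic energy in the gas phase. The next name uses that same basis set. Set against B3LYP-D3(BJ)/def2-SVP, ωB97X-D/6-311+G(d,p)//B3LYP-D3(BJ)/def2-SVP lowers the barrier, counted from the reactant at its lowest located minimum, by 5.2 kcal/mol, both in electronic energy in the gas phase. The last name brings its own basis set. Set against B3LYP-D3(BJ)/def2-SVP, ωB97M-V/def2-TZVP//B3LYP-D3(BJ)/def2-SVP lowers the barrier, counted from the reactant at its lowest located minimum, by 9.6 kcal/mol, both in electronic energy in the gas phase.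

Now the barriers themselves, in the same order. The geometry's own level comes with a 43.4 kcal/mol barrier in electronic energy above the reactant at its lowest located minimum at B3LYP-D3(BJ)/def2-SVP in the gas phase. With the dispersion term taken off, the step has a 43.2 kcal/mol barrier in electronic energy above the reactant at its lowest located minimum at B3LYP/def2-SVP//B3LYP-D3(BJ)/def2-SVP in the gas phase. For the next name I write down a 40.3 kcal/mol barrier in electronic energy above the reactant at its lowest located minimum at M06-2X/6-31G(d)//B3LYP-D3(BJ)/def2-SVP in the gas phase. Its second basis set gives me a 36.8 kcal/mol barrier in electronic energy above the reactant at its lowest located minimum at M06-2X/6-311+G(d,p)//B3LYP-D3(BJ)/def2-SVP in the gas phase. The name after that carries a 38.2 kcal/mol barrier in electronic energy above the reactant at its lowest located minimum at ωB97X-D/6-311+G(d,p)//B3LYP-D3(BJ)/def2-SVP in the gas phase. The list of barriers ends with a 33.8 kcal/mol barrier in electronic energy above the reactant at its lowest located minimum at ωB97M-V/def2-TZVP//B3LYP-D3(BJ)/def2-SVP in the gas phase.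

That leaves my third question, the two ends of the step. On one side stands the diazo compound, on the other the ketene and dinitrogen. I keep the same order. I start with a reaction energy in electronic energy between the separate, relaxed molecules of the two sides at B3LYP-D3(BJ)/def2-SVP in the gas phase that comes to -21.0 kcal/mol. Beside it I put a reaction energy in electronic energy between the separate, relaxed molecules of the two sides at B3LYP/def2-SVP//B3LYP-D3(BJ)/def2-SVP in the gas phase that comes to -24.1 kcal/mol. The next name brings a reaction energy in electronic energy between the separate, relaxed molecules of the two sides at M06-2X/6-31G(d)//B3LYP-D3(BJ)/def2-SVP in the gas phase that comes to -27.4 kcal/mol. With its second basis set I have a reaction energy in electronic energy between the separate, relaxed molecules of the two sides at M06-2X/6-311+G(d,p)//B3LYP-D3(BJ)/def2-SVP in the gas phase that comes to -30.9 kcal/mol. Then comes a reaction energy in electronic energy between the separate, relaxed molecules of the two sides at ωB97X-D/6-311+G(d,p)//B3LYP-D3(BJ)/def2-SVP in the gas phase that comes to -29.0 kcal/mol. My list closes with a reaction energy in electronic energy between the separate, relaxed molecules of the two sides at ωB97M-V/def2-TZVP//B3LYP-D3(BJ)/def2-SVP in the gas phase that comes to -32.3 kcal/mol.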